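`C[C:4]#[N+:5][S-:1].C[C:6](C)=[CH:8]C=O>>C[C:4]1=[N:5][S:1][C@H:8](C=O)[C:6]1(C)C`

`C[C:4]#[N+:5][S-:1].C[C:6](C)=[CH:8]CC#N>>C[C:4]1=[N:5][S:1][C@H:8](CC#N)[C:6]1(C)C`

As drawn, from left to right, either reaction is a 1,3-dipolar cycloaddition of a nitrile sulfide to an alkene.

The single change between the two structures is the group on C8: the formyl member carries a formyl group there, the cyanomethyl member a cyanomethyl group. The rest of the two drawings is identical. The nitrile sulfide is the chain C4, N5, S1, with a methyl group on C4, a formal positive charge on N5 and a formal negative charge on S1. The alkene has its double bond between C6 and C8; C6 carries two methyl groups, C8 one hydrogen and the varied group. In both reactions two bonds form, C4-C6 and S1-C8, and no bond breaks. C4-N5, drawn triple in the nitrile sulfide, is drawn double in the product, and C6-C8 drops to a single bond. The varied group sits directly on C8, an atom of the new S1-C8 bond. In the formyl member, a carbon double-bonded to oxygen is joined straight to C8; in the cyanomethyl member, a methylene carbon links C8 to the cyano group. Each product is a five-membered ring of S1, N5, C4, C6 and C8. In it, C4 bears its methyl group, C6 its two methyl groups, and C8, a stereocentre, its hydrogen and the varied group.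

Two barriers that lie 1.0 kcal/mol or less apart count as too close to call; the zero of both barriers is the separated molecules; no structure is optimised anew in the solvent model: the geometries are the gas-phase ones; the kind of energy and the level stay the same throughout: electronic energy, at B3LYP-D3(BJ)/def2-SVP.

For the formyl member the barrier in the gas phase is 5.8 kcal/mol, for the cyanomethyl member it is 7.2 kcal/mol; between the two lies a gap of 1.4 kcal/mol, the formyl member being the lower.

The formyl member's barrier stands at 9.5 kcal/mol and the cyanomethyl member's at 11.6 kcal/mol in a conductor-like polarizable continuum model of acetonitrile; the formyl member's is the lower by 2.1 kcal/mol.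

Going from the gas phase to the conductor-like model of acetonitrile, the barrier of the formyl member moves by +3.7 kcal/mol, that of the cyanomethyl member by +4.4 kcal/mol; the cyanomethyl member's barrier less the formyl member's makes a gap of +1.4 kcal/mol before the change and of +2.1 kcal/mol after, a move of 0.7 kcal/mol.

Across 522 counted pairs of 364 reactions in this class, by size, the median move is 2.9 kcal/mol for a barrier and 0.6 kcal/mol for a gap, and eight gaps of ten move by 1.2 kcal/mol or less; 284 of the pairs have a gap that is called in the gas phase: in the conductor-like model of acetonitrile the order is kept in 235 of these, turned round in 1 and too close to call in 48; this pair is one of those counted.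

When a further pair of the class is taken up, carry the gap over from the gas phase to the conductor-like model of acetonitrile unchanged and allow 1.2 kcal/mol, which covers eight cases of ten; against a gap's 0.6 kcal/mol, a barrier's own median move is 2.9 kcal/mol: twice as much or more; none of these numbers says how accurate the continuum model is.

The gap of this pair moves by 0.7 kcal/mol, which lies within the 1.2 kcal/mol that covers eight cases of ten; the order of the two holds, with the formyl member the lower in the gas phase as in the conductor-like model of acetonitrile.

How often such an estimate holds was counted on some computed cases of the class; for further cases it may hold less often.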